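The case under discussion is drawn as `COC(=O)C[N+:3](=[CH2:6])[O-:4].Clc1cccc([C:7]#[N:9])c1>>COC(=O)C[N:3]1[CH2:6][N:9]=[C:7](c2cccc(Cl)c2)[O:4]1`. On the left, N3 carries a formal positive charge and three substituents: O4 with its formal negative charge, the methylene end C6 joined by a double bond, and a second methylene group attached to a methyl ester group. In the other reactant, C7 bears a chlorophenyl ring, with the chlorine meta to C7, and N9 is the terminal atom of the cyano group. The step drawn here, read from left to right, is a 1,3-dipolar cycloaddition of a nitrone to a cyano group. C6-N9 and O4-C7 form, and the product holds a ring of five atoms: N3, C6, N9, C7 and O4. In that ring C6-N3 drops to a single bond, and N9-C7 is drawn as a double bond.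

How high is the barrier to this step? And once a value is quoted, from which starting point and with which method does it come? What follows is electronic energy at ωB97M-V/def2-TZVP on geometries from B3LYP-D3(BJ)/def2-SVP in the gas phase, with each barrier counted from the separated molecules, wherever nothing else is named. On that convention, the calculation finds a 9.4 kcal/mol barrier at ωB97M-V/def2-TZVP//B3LYP-D3(BJ)/def2-SVP in the gas phase, in electronic energy, above the separated molecules.

The separated molecules are one starting point. The same saddle point also has a 17.1 kcal/mol barrier at ωB97M-V/def2-TZVP//B3LYP-D3(BJ)/def2-SVP in the gas phase, in electronic energy, above the complex of the two partners. How far apart do the two starting points lie? Counted from the complex of the two partners the barrier in electronic energy at B3LYP-D3(BJ)/def2-SVP in the gas phase is 10.7 kcal/mol higher than counted from the separated molecules. Keep basis-set superposition in mind: with a double-zeta basis, partners that sit close use each other's basis functions, so the complex and the saddle point both come out a few kcal/mol too low relative to the separated molecules.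

The geometries can stay fixed while the method for the energy changes. With the saddle point and the minima on both sides kept as optimised at B3LYP-D3(BJ)/def2-SVP, the barrier in electronic energy above the separated molecules in the gas phase comes to 4.7 kcal/mol at B3LYP-D3(BJ)/def2-SVP, 3.8 kcal/mol at B3LYP-D3(BJ)/6-31G(d), 10.5 kcal/mol at M06-2X/def2-TZVP, 7.2 kcal/mol at ωB97X-D/def2-SVP and 9.4 kcal/mol at ωB97M-V/def2-TZVP. Each entry can then be set against the value from the method that produced the geometries. Within the same functional, in electronic energy in the gas phase, the change from B3LYP-D3(BJ)/def2-SVP to B3LYP-D3(BJ)/6-31G(d)//B3LYP-D3(BJ)/def2-SVP moves the barrier, counted from the separated molecules, by 0.9 kcal/mol: the two values count as about the same. Next, in electronic energy in the gas phase, the change from B3LYP-D3(BJ)/def2-SVP to ωB97X-D/def2-SVP//B3LYP-D3(BJ)/def2-SVP raises the barrier, counted from the separated molecules, by 2.5 kcal/mol. Finally, in electronic energy in the gas phase, the change from B3LYP-D3(BJ)/def2-SVP to M06-2X/def2-TZVP//B3LYP-D3(BJ)/def2-SVP raises the barrier, counted from the separated molecules, by 5.8 kcal/mol.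

Where does the step lead? The path has a reaction energy of -25.7 kcal/mol at ωB97M-V/def2-TZVP//B3LYP-D3(BJ)/def2-SVP in the gas phase, in electronic energy, between the minima at the two ends of the path. The same path has a reaction energy of -22.8 kcal/mol at B3LYP-D3(BJ)/def2-SVP in the gas phase, in electronic energy, between the minima at the two ends of the path.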